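How high is the barrier of this step, and what does the answer depend on?

Let us start with the drawing: `Br[C:9]([CH:4]=[CH2:6])=[CH2:2].COC(=O)OC[CH:5]=[O:1]>>COC(=O)OC[C@@H:5]1[CH2:2][C:9](Br)=[CH:4][CH2:6][O:1]1`. The diene carries a bromine on C9, and C9 is bonded to the methylene end C2 and to C4, which carries the methylene end C6. In the aldehyde, C5 is double-bonded to O1, and its neighbour is a methylene that carries the carbonate group. C2-C5 forms and C6-O1 forms. C9-C4 rises to a double bond, while C2-C9, C4-C6 and C5-O1 each drop to a single bond. The product has a six-membered ring that holds one oxygen, and C9 keeps its bromine.

The step drawn here, read from left to right, is a hetero-Diels-Alder reaction of a diene with a heterodienophile.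

The forecaster reasoned that the carbonyl would be a reluctant partner here. The forecaster expected a barrier above that of an all-carbon cycloaddition, since it thought the carbon-oxygen pi bond strong and the new carbon-oxygen sigma bond a poor return. The forecaster reasoned that the exchange of pi bonds for sigma bonds would release energy. It judged that the release would be smaller than in an all-carbon case.

Now we need a convention. Unless something else is named, barriers are counted from the separated molecules and given in electronic energy, in the gas phase, at ωB97M-V/def2-TZVP//B3LYP-D3(BJ)/def2-SVP. This step's numbers are for its exo transition state. The calculation gives a barrier of 23.7 kcal/mol above the separated molecules, in electronic energy at ωB97M-V/def2-TZVP//B3LYP-D3(BJ)/def2-SVP in the gas phase. The blind forecast of 29.0 kcal/mol for the barrier in electronic energy above the separated molecules at ωB97M-V/def2-TZVP//B3LYP-D3(BJ)/def2-SVP in the gas phase lies 5.3 kcal/mol over the calculated value.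

Next, take the kinds of energy in turn. The first refinement yields a barrier of 26.1 kcal/mol above the separated molecules, in electronic energy with zero-point energy at ωB97M-V/def2-TZVP//B3LYP-D3(BJ)/def2-SVP in the gas phase. Thermal terms then give a barrier of 25.2 kcal/mol above the separated molecules, in enthalpy at ωB97M-V/def2-TZVP//B3LYP-D3(BJ)/def2-SVP in the gas phase. The free energy stands as a barrier of 40.0 kcal/mol above the separated molecules, in free energy (harmonic, 1 atm) at ωB97M-V/def2-TZVP//B3LYP-D3(BJ)/def2-SVP in the gas phase. Another treatment of the soft vibrations gives a barrier of 40.7 kcal/mol above the separated molecules, in free energy (low modes after Grimme, 1 atm) at ωB97M-V/def2-TZVP//B3LYP-D3(BJ)/def2-SVP in the gas phase.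

A standard state says at what pressure or concentration each molecule's free energy is counted, and for dissolved molecules it is a fixed concentration. On that scale we find a barrier of 38.1 kcal/mol above the separated molecules, in free energy (harmonic, 1 M) at ωB97M-V/def2-TZVP//B3LYP-D3(BJ)/def2-SVP in the gas phase. With the soft vibrations handled as before, the figure is a barrier of 38.8 kcal/mol above the separated molecules, in free energy (low modes after Grimme, 1 M) at ωB97M-V/def2-TZVP//B3LYP-D3(BJ)/def2-SVP in the gas phase.

Where does the count begin? A second starting point gives a barrier of 28.1 kcal/mol above the complex of the two partners, in electronic energy at ωB97M-V/def2-TZVP//B3LYP-D3(BJ)/def2-SVP in the gas phase. The corresponding free-energy figure is a barrier of 33.4 kcal/mol above the complex of the two partners, in free energy (harmonic, 1 atm) at ωB97M-V/def2-TZVP//B3LYP-D3(BJ)/def2-SVP in the gas phase.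

Finally, consider where the step leads. The path has a -17.6 kcal/mol reaction energy between the minima at the two ends of the path, in electronic energy at ωB97M-V/def2-TZVP//B3LYP-D3(BJ)/def2-SVP in the gas phase. A second method gives a -16.7 kcal/mol reaction energy between the minima at the two ends of the path, in electronic energy at B3LYP-D3(BJ)/def2-SVP in the gas phase. The step also has a -29.7 kcal/mol reaction energy between the separate, relaxed molecules of the two sides, in electronic energy at ωB97M-V/def2-TZVP//B3LYP-D3(BJ)/def2-SVP in the gas phase. The blind forecast of -20.0 kcal/mol for the reaction energy in electronic energy between the separate, relaxed molecules of the two sides at ωB97M-V/def2-TZVP//B3LYP-D3(BJ)/def2-SVP in the gas phase lies 9.7 kcal/mol over the calculated value.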